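The groups at the reacting atoms can be read straight off the drawing of the step, `[CH:2]#[N+:1][NH-:4].C[C:7](C)=[N:9]CC#N>>C[C:7]1(C)[NH:4][N:1]=[CH:2][N:9]1CC#N`. At one end of `[CH:2]#[N+:1][NH-:4]` stands C2, which carries a single hydrogen and is joined to N1 by a triple bond. N1 bears the positive formal charge and is joined to N4, which bears the negative formal charge and a single hydrogen. At both ends of this three-atom chain, then, the only substituent drawn is a hydrogen. In `C[C:7](C)=[N:9]CC#N`, C7 carries two methyl groups and is joined to N9 by a double bond. N9 carries a methylene group, and the carbon of that methylene group bears the cyano group. The cyano carbon therefore stands two bonds away from N9, and neither C7 nor N9 bears a hydrogen. As drawn, from left to right, this step is a 1,3-dipolar cycloaddition of a nitrile imine to an imine.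

Two bonds form in this step, C2-N9 and N4-C7. The carbon end of the chain, C2, is joined to the nitrogen of the double bond, N9. The nitrogen end of the chain, N4, is joined to the carbon of the double bond, C7. N9-C7 drops to a single bond. C2-N1, a triple bond on the left of the drawing, is a double bond on the right. Of the bonds present on the left, none is drawn as broken. The product is `C[C:7]1(C)[NH:4][N:1]=[CH:2][N:9]1CC#N`, and it carries no formal charge on N1 or N4. Going round its ring, one meets C7, N4, N1, C2 and N9, with the double bond between N1 and C2. C7 keeps its two methyl groups and is now bonded to two nitrogens, N4 and N9. N4 and C2 each keep their hydrogen. N9 keeps its methylene group, and the cyano group on that carbon is drawn unchanged from left to right. The drawing shows the two ends of the step alone. At the saddle point, the reacting atoms form a ring of five atoms. A path was followed from that saddle point down to both ends of the step.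

At B3LYP-D3(BJ)/def2-SVP in the gas phase: electronic energies, counted from the complex of the two partners; a bond's progress is the share made of its change in Wiberg bond order between the path's two ends. The barrier comes to 13.5 kcal/mol, the reaction energy to -48.1 kcal/mol. The saddle point in numbers: C2-N9 2.05 Å (bond order 0.34) and N4-C7 2.59 Å (bond order 0.10). There the two forming bonds have come 21% of their way on the mean; in its class, 39 steps computed alike, the median is 21% and eight of ten lie between 19% and 24%: this step lies inside that span. Of these steps the half with a reaction energy of -52.4 kcal/mol or under has its saddle points at a median of 20%, the other half at 22%: 2 points apart, the more downhill half the less far along, but step by step the tie is weak (a correlation of +0.39 between reaction energy and progress; under +0.50): in this class the two halves do not part clearly; this step is of the less downhill half. Three classes, computed alike and ordered by their median reaction energies, each with that median and, behind it, the median of how far the bonds have come at its saddle points: this step's class, 39 steps: -52.4 kcal/mol, 21%; a rearrangement of an isocyanide to a nitrile, 195 steps: -19.3 kcal/mol, 61%; a 1,3-dipolar cycloaddition of a diazo compound to a nitrile, 53 steps: -10.0 kcal/mol, 33%. Eight of ten or more of the steps of this step's class keep within 3 points of its median; allow for as much on a next step of the class.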